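Groups at the reacting atoms, straight off the drawing: `N#Cc1ccc(/[C:4]([CH:7]=[CH2:9])=[CH:3]/[CH:5]=[C:8]=O)cc1>>N#Cc1ccc([C:4]2=[CH:7][CH2:9][C:8](=O)[CH:5]=[CH:3]2)cc1`. As drawn, from left to right, this step is a six-electron ring closure of a dienylketene to a cyclohexa-2,4-dienone. On the left is an open chain of six carbons with three carbon-carbon double bonds, C7-C9, C3-C4 and C8-C5, and the oxygen on C8 makes that end a ketene. One end of the chain is C9, a methylene carrying two hydrogens, and the other end is C8, which carries no hydrogen. C7, C3 and C5 carry one hydrogen each. C4 carries the aryl group, a phenyl ring with a cyano group para to the point of attachment. The C3-C4 double bond is drawn with that aryl group trans to C5, which puts C7 cis to C5. On the right is a six-membered carbocyclic ketone with two ring double bonds. One bond is new: C8-C9 forms between the two chain ends and closes the ring. No bond is gone outright. C7-C9, C3-C4 and C8-C5 each drops to a single bond. C4-C7 and C5-C3 each rises to a double bond. In the product C8 is the ketone carbon, C9 is a ring methylene, and C4 is the ring alkene carbon bearing the aryl group. Everything here is at B3LYP-D3(BJ)/def2-SVP in the gas phase, the geometries and harmonic frequencies too; throughout this class one molecule becomes another; both reaction energies are taken between the minima at the two ends of the path, the reactant side's energy being taken off the product side's; each species counts as an ideal gas at 1 atm, 298.15 K. The correction of this step is +2.9 kcal/mol: its reaction energy is -27.4 kcal/mol in electronic energy and -24.5 kcal/mol in free energy. The entropy term alone comes to +1.8 kcal/mol: as many molecules leave as entered, and what changes is mostly vibration; beside the entropy term stands +1.1 kcal/mol of zero-point energy and thermal enthalpy. Over all 550 computed steps in which one molecule becomes another, whatever their class, none larger than 23 non-hydrogen atoms, around a median of +0.7 kcal/mol, four in five of the corrections lie from -1.8 kcal/mol to +3.6 kcal/mol; for a step whose class is not counted, that gives: electronic reaction energy plus 0.7 kcal/mol, margin 2.9 kcal/mol. The 67 steps counted for this class have their median correction at +2.8 kcal/mol, and four in five of the corrections lie between +2.4 kcal/mol and +3.3 kcal/mol; the step told here stands inside that range. With the class known, add 2.8 kcal/mol to a further step's electronic reaction energy to get the one in free energy, with a margin of 0.5 kcal/mol, as far as that range reaches from the median; such a margin covers the correction alone and says nothing of how accurate either reaction energy is. For this step the count of molecules alone leads to -26.7 kcal/mol, the calculation to -24.5 kcal/mol: a gap of 2.2 kcal/mol, inside the count's margin of 2.9 kcal/mol. With the class's median instead, -27.4 kcal/mol plus 2.8 kcal/mol makes -24.6 kcal/mol, 0.1 kcal/mol away from the computed -24.5 kcal/mol, inside the class's margin of 0.5 kcal/mol; the nearer estimate is the class's.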